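When the two molecules of this step close a ring, which new bond leads the way?

The step as drawn is `CS(=O)(=O)[N:8]=[N+:4]=[N-:6].C[Se][CH:1]=[CH2:9]>>C[Se][C@@H:1]1[N:8](S(C)(=O)=O)[N:4]=[N:6][CH2:9]1`.

The step drawn here, read from left to right, is a 1,3-dipolar cycloaddition of an azide to an alkene.

Partner A is `CS(=O)(=O)[N:8]=[N+:4]=[N-:6]`, which bears N4, N6 and N8, and partner B is `[CH2:9]=[CH:1][Se]C`, which bears C1 and C9.

Now read the structures atom by atom. In partner A the methanesulfonyl group sits on N8, N4 is the middle nitrogen, and N6 is the open end of the chain. In partner B the selenium atom, with its methyl group, sits on C1, and C9 is a bare methylene end. Two bonds form: N8-C1 joins the two atoms that carry groups, and N6-C9 joins the two ends that carry none. N8-N4 drops to a single bond, and C1-C9 drops to a single bond. The new ring has five atoms: N8, N4, N6, C9 and C1.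

Does the path stop anywhere on the way to that ring? The path has a single stage.

So there is one saddle point to look at, and the reacting atoms form a ring of five atoms there. How long are the two new bonds at this point? The optimised structure has 2.31 Å for N8-C1 and 2.00 Å for N6-C9 at the transition state. The finished ring has N8-C1 at 1.46 Å at the product end of the path and N6-C9 at 1.48 Å.

How far has each bond come? Bond orders are Wiberg bond orders in the IAO basis and charges are IAO charges, at B3LYP-D3(BJ)/def2-SVP. On that measure, N8-C1 has made 24% of its change in bond order at the transition state, and N6-C9 has made 45% of its change in bond order. This settles the opening question: along the path N8-C1 lags behind N6-C9.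

What of the bonds that the partners bring with them? The saddle point shows N8-N4 with a bond order of 1.36 at the transition state, N4-N6 with a bond order of 2.05 and C1-C9 with a bond order of 1.49.

Where does this point lie between the two ends of the path? This is an early transition state, and the two forming bonds have made 35% of their change in bond order on average at the transition state.

Which way does charge move between the partners? In the calculation, partner B has given up 0.22 e of charge at the transition state, and partner A has taken up 0.22 e of charge at the transition state.

Energies come next: unless the sentence names something else, read every energy as free energy (harmonic, 1 M) at ωB97X-D/def2-SVP on geometries from B3LYP-D3(BJ)/def2-SVP in the gas phase and every barrier as measured from the separated molecules.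

Which pairing of frontier orbitals lies closer? The gap from the HOMO of partner A to the LUMO of partner B at B3LYP-D3(BJ)/def2-SVP, 8.2 eV, is larger than the gap from the HOMO of partner B to the LUMO of partner A at B3LYP-D3(BJ)/def2-SVP, 3.6 eV.

What does it cost to bend each partner into shape? The electronic distortion energy of partner A at B3LYP-D3(BJ)/def2-SVP in the gas phase, 28.4 kcal/mol, is larger than that of partner B, 8.3 kcal/mol. Bringing the bent partners into contact then pays some of this back: the 28.4 kcal/mol of electronic energy to distort partner A, the 8.3 kcal/mol of electronic energy to distort partner B and the electronic interaction energy of -27.4 kcal/mol between them add up to the barrier of 9.3 kcal/mol in electronic energy above the separated molecules at B3LYP-D3(BJ)/def2-SVP in the gas phase.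

How high is the climb in free energy? The calculation gives a barrier that comes to 27.6 kcal/mol above the separated molecules, in free energy (harmonic, 1 M) at ωB97X-D/def2-SVP//B3LYP-D3(BJ)/def2-SVP in the gas phase.

And where does the step end? It closes with a -17.7 kcal/mol reaction energy between the separate, relaxed molecules of the two sides, in free energy (harmonic, 1 M) at ωB97X-D/def2-SVP//B3LYP-D3(BJ)/def2-SVP in the gas phase. For steps of this kind the more reliable ωB97M-V/def2-TZVP puts the reaction energy about 4 kcal/mol higher than ωB97X-D/def2-SVP does, which would make it about -14 kcal/mol in free energy for this step. For steps much like this one ωB97M-V/def2-TZVP puts the barrier about 3 kcal/mol higher than ωB97X-D/def2-SVP does.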